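`C[C:4](=[O:3])[N-:5][N+:2]#[C:9]C(F)(F)F`

A: One bond has to be made, C9-O3, and none has to be broken in the drawing. The reaction runs `C[C:4](=[O:3])[N-:5][N+:2]#[C:9]C(F)(F)F>>C[c:4]1[o:3][c:9](C(F)(F)F)[n:2][n:5]1`.

B: Walk me through the left side, atom by atom.

A: C4 carries the methyl group, a double bond to O3 and a single bond to N5. N5 bears the negative charge and is joined to N2, which bears the positive charge. N2 has a triple bond to C9, and C9 carries the trifluoromethyl group.

B: So O3 and C9 are the two ends of an open chain?

A: They are: O3, C4, N5, N2 and C9 follow one another along the chain, and joining its two ends closes a ring. As drawn, from left to right, this step is a ring closure of an N-acyl nitrile imine to a 1,3,4-oxadiazole.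

B: What does the right side look like?

A: A five-membered ring made of one oxygen, two nitrogens and two carbons, with the methyl group on one carbon and the trifluoromethyl group on the other. The two formal charges of the left side are gone.

B: Which other bonds do you want to watch?

A: C4-O3 is drawn double on the left and C9-N2 is drawn triple there, while N5-C4 and N2-N5 are drawn single. On the right each of them stands in the ring.

B: Then let us go along the path. Conventions?

A: For the numbers, energies are given in electronic energy at B3LYP-D3(BJ)/def2-SVP in the gas phase, unless something else is named, and a barrier is counted from the minimum at the reactant end of the path. Likewise, by bond order is meant the Wiberg bond order in the IAO basis.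

B: Take C9 and O3. How far apart do they stand close to the reactant end of the path?

A: At 2% of the stretch of the path in which the bonds change the electronic energy at B3LYP-D3(BJ)/def2-SVP in the gas phase is 6.8 kcal/mol above the minimum at the reactant end of the path, with C9-O3 at 2.58 Å (bond order 0.11).

B: Where does the transition state lie?

A: The transition state lies at 30% of the stretch of the path in which the bonds change. Judged by how far the bond changes have come, the transition state is early.

B: How high is that barrier?

A: The climb comes out as an 8.4 kcal/mol barrier in electronic energy above the minimum at the reactant end of the path at B3LYP-D3(BJ)/def2-SVP in the gas phase. Beside it stands a 6.3 kcal/mol barrier in electronic energy above the minimum at the reactant end of the path at ωB97M-V/def2-TZVP//B3LYP-D3(BJ)/def2-SVP in the gas phase. The path runs in one stage.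

B: Where along the stretch does C9-O3 reach half of its change?

A: C9-O3 reaches half of its change at 62% of the stretch of the path in which the bonds change.

B: And where do C9 and O3 stand further on?

A: At 97% of the stretch of the path in which the bonds change the electronic energy at B3LYP-D3(BJ)/def2-SVP in the gas phase is 23.5 kcal/mol below the minimum at the reactant end of the path, with C9-O3 at 1.46 Å (bond order 1.01). At 97% of that stretch the path is not yet at its end: the energy there lies 13.4 kcal/mol above the minimum at the product end of the path. The calculation finds a reaction energy in electronic energy between the minima at the two ends of the path at B3LYP-D3(BJ)/def2-SVP in the gas phase that comes to -36.9 kcal/mol. B3LYP-D3(BJ)/def2-SVP puts this step's reaction energy too high: on the same geometries ωB97M-V/def2-TZVP gives -47.9 kcal/mol.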